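`C[C:3](=[O:6])[CH2:9][B:1](Cl)Cl`

Notes to self, boron on the move. Reading the left side: C9 is a methylene carbon, bonded to B1 and to the carbonyl carbon C3. B1 carries two chlorines as well, and C3 carries a methyl group and the double bond to O6. The reaction as drawn: `C[C:3](=[O:6])[CH2:9][B:1](Cl)Cl>>C[C:3]([O:6][B:1](Cl)Cl)=[CH2:9]`. As drawn, from left to right, this step is a 1,3-shift of boron from carbon to oxygen in an alpha-boryl ketone. B1-O6 forms and B1-C9 breaks, and C9-C3 rises to a double bond as C3-O6 drops to a single bond.

The forecaster reasoned that B1 would be a strong Lewis acid seeking the lone pair on O6. It reasoned that the two chlorines would sharpen that acidity. The forecaster argued that the charge left on C9 as B1-C9 breaks would spread onto oxygen, and it concluded that this should lower the cost of the cleavage. It pictured boron bridging C9 and O6 in the transition state, and it assumed that boron would tolerate the arrangement. The swap of a boron-carbon bond for a boron-oxygen bond was expected to pay off. The forecaster thought the oxygen lone pair would donate into the empty orbital on boron. It judged that trading a carbon-oxygen double bond for a carbon-carbon double bond would cost something, but it concluded that the product should still lie clearly below the reactant.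

How high is the climb, then? What follows is electronic energy at ωB97M-V/def2-TZVP on geometries from B3LYP-D3(BJ)/def2-SVP in the gas phase wherever nothing else is named, with each barrier counted from the reactant at its lowest located minimum. This step has a barrier in electronic energy above the reactant at its lowest located minimum at ωB97M-V/def2-TZVP//B3LYP-D3(BJ)/def2-SVP in the gas phase that comes to 10.9 kcal/mol. The blind forecast of 12.0 kcal/mol for the barrier in electronic energy above the reactant at its lowest located minimum at ωB97M-V/def2-TZVP//B3LYP-D3(BJ)/def2-SVP in the gas phase was 1.1 kcal/mol too high, which counts as a hit.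

Now the level of theory. With the saddle point and the minima on both sides kept as optimised at B3LYP-D3(BJ)/def2-SVP, the barrier in electronic energy above the reactant at its lowest located minimum in the gas phase comes to 13.3 kcal/mol at B3LYP-D3(BJ)/def2-SVP, 12.8 kcal/mol at B3LYP-D3(BJ)/6-31G(d), 9.9 kcal/mol at M06-2X/def2-TZVP, 14.6 kcal/mol at ωB97X-D/6-311+G(d,p) and 10.9 kcal/mol at ωB97M-V/def2-TZVP. Each comparison gets its own line here. Set against B3LYP-D3(BJ)/def2-SVP, B3LYP-D3(BJ)/6-31G(d)//B3LYP-D3(BJ)/def2-SVP moves the barrier, counted from the reactant at its lowest located minimum, by 0.5 kcal/mol, which counts as about the same, both in electronic energy in the gas phase. Next, set against B3LYP-D3(BJ)/def2-SVP, M06-2X/def2-TZVP//B3LYP-D3(BJ)/def2-SVP lowers the barrier, counted from the reactant at its lowest located minimum, by 3.4 kcal/mol, both in electronic energy in the gas phase. Then, set against B3LYP-D3(BJ)/def2-SVP, ωB97X-D/6-311+G(d,p)//B3LYP-D3(BJ)/def2-SVP raises the barrier, counted from the reactant at its lowest located minimum, by 1.3 kcal/mol, both in electronic energy in the gas phase.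

That leaves where the step leads. The path closes with a reaction energy in electronic energy between the minima at the two ends of the path at ωB97M-V/def2-TZVP//B3LYP-D3(BJ)/def2-SVP in the gas phase that comes to -14.5 kcal/mol. Beside that stands a reaction energy in electronic energy between the minima at the two ends of the path at B3LYP-D3(BJ)/def2-SVP in the gas phase that comes to -15.3 kcal/mol. My notes also keep a reaction energy in electronic energy between the separate, relaxed molecules of the two sides at ωB97M-V/def2-TZVP//B3LYP-D3(BJ)/def2-SVP in the gas phase that comes to -14.3 kcal/mol. The blind forecast of -20.0 kcal/mol for the reaction energy in electronic energy between the separate, relaxed molecules of the two sides at ωB97M-V/def2-TZVP//B3LYP-D3(BJ)/def2-SVP in the gas phase was 5.7 kcal/mol too low.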